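Here is the step I am given: `C([C@@H](C)CN[C@H]1CSc2ccccc2OC1)Sc1[c:1](c(ccc1)F)[O-:5].[CH3:9][Br:6]>>S1C[C@@H](COc2ccccc12)NC[C@@H](CSc1cccc(F)[c:1]1[O:5][CH3:9])C.[Br-:6]`. The forecaster pictured O5 attacking C9 from the side opposite Br6. I note that picture and read the drawing for myself. O5 carries the negative charge and sits on ring carbon C1. One ring neighbour of C1 bears fluorine and the other bears sulfur. C9 is a methyl carbon bonded to Br6. O5-C9 forms. C9-Br6 breaks.

The step is a substitution of halide by an aryloxide.

Now the height of the barrier. The forecaster reasoned that the charge on the oxygen would spread into the ring. That should make the oxygen a weaker attacker than an anion with its charge held in one place. It expected the fluorine to draw off further density. The forecaster thought the sulfur might add some polarizable stabilization. The amine in the chain could reach back toward the oxygen, and that should raise the barrier somewhat. The forecaster judged that the methyl carbon would be easy to reach. It expected bromide to be a good leaving group, and far more stable than the aryloxide as a free anion. The step should therefore release energy clearly. The forecaster concluded that the barrier should stand above those of hard, localized anions and below those of neutral substitutions.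

Next, the lengths. A step that releases energy should have a somewhat early transition state. The forecaster reasoned that a delocalized attacker would have to come fairly close before bonding. It expected the carbon-bromine bond to be stretched only in part. It expected the oxygen-carbon bond to stay long beside the one in the product ether.

I leave the forecast there and turn to the calculation. The zero is the two partners' complex, in gas-phase electronic energy, if nothing else is said. Both energies and geometries rest on a neural network potential named OrbMol v2.

How high does the barrier lie? The calculation yields a 13.0 kcal/mol barrier. The blind guess of 12.0 kcal/mol for the barrier ended up 1.0 kcal/mol too low. The path was followed from one initial conformer.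

Now the bonds. Bond orders (Wiberg) and charges were taken from GFN2-xTB.

I take the bond to bromine. The saddle point carries a bond order of 0.57 for C9-Br6 at the saddle. For its length, I set two pictures side by side: C9-Br6 at 1.96 Å at the path's reactant end, then C9-Br6 at 2.37 Å at the transition state. The forecast of 2.30 Å for C9-Br6 was 0.07 Å too short.

I commit to the oxygen side next. The optimised saddle point has a bond order of 0.32 for O5-C9, beside a bond order of 1.31 for C1-O5. The product has O5-C9 at 1.44 Å at the path's end. The saddle point has O5-C9 at 2.03 Å at the saddle. The guess of 2.03 Å for O5-C9 was right to the printed digit. The potential mimics ωB97M-V/def2-TZVPD.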